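Question: for the step `O=[CH:9][NH:3]O.N[CH:7]=[O:5]>>N[C@H:7]([O:5][CH:9]=O)[NH:3]O`, how high is the barrier, how long are N3-C7 and N3-C9 at the saddle point, and where on the path does the saddle point lie?

The forecaster could see the two drawn reactants, the drawn product, the list of bonds that change, and the method and medium that were asked for. It could see no energy, no length and no bond order. To fix the names, partner A is `N[CH:7]=[O:5]`, which bears O5 and C7, and partner B is `O=[CH:9][NH:3]O`, which bears N3 and C9. Read off the drawings, N3-C7 forms, C9-O5 forms and N3-C9 breaks. C7-O5 is drawn double in the reactant and single in the product. The formyl group thereby moves from nitrogen to oxygen, and C7 ends up bearing the amino group, the hydroxylamino group and the formate oxygen. The reacting atoms N3, C7, O5 and C9 form a ring of four atoms at the transition state.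

The forecaster reasoned that an exchange forced through so small a ring would be costly. It argued that the orbitals could not align well in such a ring. It thought that the amide bonding of N3-C9 would have to be given up, and that the weakening of the carbonyl group at C7 would be only partly repaid by the incoming nitrogen. The forecaster judged the hydroxylamino nitrogen a middling nucleophile. It assumed that the amino group on C7 would push electron density onto the carbonyl group and should make it a poor electrophile. It also expected no help from any acid or base that could pass protons along. The barrier was expected to be set by all of these costs at once.

For the geometry, the forecaster reasoned that N3 should build up bonding to C7 before the amide bond could let go, so that the approach would be advanced but not complete. The forecaster pictured N3-C9 as stretched beyond an ordinary amide bond yet still mostly intact, since C9 would be in transit between nitrogen and oxygen. The forecaster concluded that making and breaking would both stand near the midpoint, so that the transition state should be central.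

Now the calculation, beginning with the geometry. The optimised saddle point has an N3-C7 distance of 1.88 Å at the transition state, against an N3-C7 distance of 1.45 Å at the product end of the path. The blind forecast of 1.85 Å for N3-C7 at the transition state is 0.03 Å shorter than the calculated value and counts as a hit. The amide bond starts from an N3-C9 distance of 1.35 Å at the reactant end of the path, and the saddle point shows an N3-C9 distance of 1.56 Å at the transition state. For this bond, the forecast of 1.65 Å for N3-C9 is 0.09 Å longer than the calculated value and counts as a hit. The remaining new edge of the ring shows a C9-O5 distance of 1.70 Å.

How far have the bonds come? A convention is needed here: by bond order is meant the Wiberg bond order in the IAO basis, by charge the IAO charge, at B3LYP-D3(BJ)/def2-SVP. In the calculation, N3-C7 has covered 43% of the way to its product bond order at the transition state, and C9-O5 has covered 43% of the way to its product bond order. For the bond that breaks, N3-C9 has covered 39% of the way to its product bond order. The fourth edge of the ring keeps a bond order of 1.18 for C7-O5. As a mean value, on average the three forming and breaking bonds stand at 42% of their change in bond order. On the place of the saddle point along the path, the blind forecast that the transition state would be central holds: the transition state is central.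

What does it cost to bring the two molecules into this shape? For the energies, barriers are counted from the complex of the two partners; unless something else is named they are given in electronic energy, in the gas phase, at M06-2X/def2-TZVP//B3LYP-D3(BJ)/def2-SVP. Reshaping takes 16.2 kcal/mol of electronic energy to distort partner A into its transition-state shape at B3LYP-D3(BJ)/def2-SVP in the gas phase. The other molecule needs 28.3 kcal/mol of electronic energy to distort partner B into its transition-state shape at B3LYP-D3(BJ)/def2-SVP in the gas phase. Set against these stands an electronic interaction energy of -11.1 kcal/mol between the two distorted partners at the transition state at B3LYP-D3(BJ)/def2-SVP in the gas phase. The product side lies at a 12.5 kcal/mol reaction energy in electronic energy between the minima at the two ends of the path at M06-2X/def2-TZVP//B3LYP-D3(BJ)/def2-SVP in the gas phase.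

Last comes the height of the saddle point. A single-point check yields a barrier of 47.5 kcal/mol in electronic energy above the complex of the two partners at ωB97M-V/def2-TZVP//B3LYP-D3(BJ)/def2-SVP in the gas phase. The answer to the first part of the question is a barrier of 47.0 kcal/mol in electronic energy above the complex of the two partners at M06-2X/def2-TZVP//B3LYP-D3(BJ)/def2-SVP in the gas phase. The blind forecast of 42.0 kcal/mol for the barrier in electronic energy above the complex of the two partners at M06-2X/def2-TZVP//B3LYP-D3(BJ)/def2-SVP in the gas phase lies 5.0 kcal/mol under the calculated value.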